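Start at the reactant end of the path, with two molecules and every drawn bond still in place. The reaction as drawn is `CC[C:8]#[N+:2][CH2-:1].C/[CH:4]=[CH:6]\[N+](=O)[O-]>>CC[C:8]1=[N:2][CH2:1][C@H:6]([N+](=O)[O-])[C@@H:4]1C`. On the left stands `CC[C:8]#[N+:2][CH2-:1]`, a chain of atoms. An ethyl group sits on C8, C8 is triply bonded to N2, and N2, which carries the formal plus charge, is bonded to the methylene end C1, which carries the formal minus charge. Its partner is `C/[CH:4]=[CH:6]\[N+](=O)[O-]`, an alkene: C4 and C6 share the double bond, C4 bears a methyl group and C6 bears a nitro group, and each of the two carries one hydrogen. As drawn, from left to right, this step is a 1,3-dipolar cycloaddition of a nitrile ylide to an alkene.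

Now read the right-hand side. The drawn product `CC[C:8]1=[N:2][CH2:1][C@H:6]([N+](=O)[O-])[C@@H:4]1C` is a five-membered ring of four carbons and one nitrogen, and it carries no formal charge on any ring atom. Two bonds form, C8-C4 and C1-C6. C4-C6 drops to a single bond, and C8-N2 drops from a triple to a double bond. C8 keeps the ethyl group, C4 the methyl group and C6 the nitro group, and C1 stays a methylene carbon, now a ring member next to N2. Both C4 and C6 are drawn as stereocentres.

All of that comes from the drawing alone; the heights and distances along the path come from the calculation. Unless the sentence names something else, read every energy as electronic energy at B3LYP-D3(BJ)/def2-SVP in the gas phase and every barrier as measured from the complex of the two partners. The bond orders are of Wiberg's kind, in the IAO basis and the charges are IAO charges. The atoms to watch are C8 and C4 on one side and C1 and C6 on the other, each pair joined by a forming bond. 2% of the way along the stretch of the path in which the bonds change, the electronic energy at B3LYP-D3(BJ)/def2-SVP in the gas phase lies 1.2 kcal/mol above the complex of the two partners; C8-C4 measures 2.62 Å (bond order 0.11), C1-C6 measures 3.02 Å (0.05).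

Where does the transition state lie? The transition state lies at 30% of the stretch of the path in which the bonds change. How high does it stand? The computed path has a barrier of 2.3 kcal/mol at B3LYP-D3(BJ)/def2-SVP in the gas phase, in electronic energy, above the complex of the two partners. Next to it stands a barrier of 4.0 kcal/mol at ωB97M-V/def2-TZVP//B3LYP-D3(BJ)/def2-SVP in the gas phase, in electronic energy, above the complex of the two partners. How much of the change in bond order have C8-C4 and C1-C6 made by then? The two forming bonds have made 18% of their change in bond order at the transition state, on average: by that measure (under 40% early, over 60% late) it is early; where it lies on the way, in per cent of the stretch, is another measure. The path runs in one stage.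

Look again at C8-C4 and C1-C6, this time near the close of the stretch. 99% of the way along the stretch of the path in which the bonds change, the electronic energy at B3LYP-D3(BJ)/def2-SVP in the gas phase lies 54.7 kcal/mol below the complex of the two partners; C8-C4 measures 1.59 Å (bond order 0.95), C1-C6 measures 1.70 Å (0.89). The path goes on beyond the point at 99% of that stretch: the energy there is still 11.7 kcal/mol above the minimum at the product end of the path. The step comes out with a -66.4 kcal/mol reaction energy at B3LYP-D3(BJ)/def2-SVP in the gas phase, in electronic energy, between the minima at the two ends of the path. For steps of this kind the more reliable ωB97M-V/def2-TZVP puts the reaction energy about 8 kcal/mol lower than B3LYP-D3(BJ)/def2-SVP does, which would make it about -74 kcal/mol for this step.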